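`Fc1ccc([C:9]#[N+:3][CH2-:8])cc1.FC(F)C[C:2]#[CH:7]>>Fc1ccc([C:9]2=[N:3][CH2:8][C:2](CC(F)F)=[CH:7]2)cc1`

`Fc1ccc([C:9]#[N+:3][CH2-:8])cc1.FC(F)(F)OC[C:2]#[CH:7]>>Fc1ccc([C:9]2=[N:3][CH2:8][C:2](COC(F)(F)F)=[CH:7]2)cc1`

Read from left to right, both reactions drawn here are of one class: each is a 1,3-dipolar cycloaddition of a nitrile ylide to an alkyne.

The difluoromethyl member and the trifluoromethoxy member share one partner, the nitrile ylide `[CH2-:8][N+:3]#[C:9]c1ccc(F)cc1`. Its chain runs from C9 through N3 to C8. C9 carries a para-fluorophenyl ring and is triply bonded to N3, which bears the formal plus charge, and C8 is a methylene end with the formal minus charge. The other partner in each case is a terminal alkyne: C7 is the end carbon and carries a hydrogen, while C2 is the inner carbon and carries a methylene group.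

What happens to the bonds is the same in both members. C9-C7 forms and C8-C2 forms, so the two ends of the ylide close onto the two alkyne carbons, and C9, N3, C8, C2 and C7 make up a five-membered ring. No bond breaks as drawn. C7-C2 is triple in the alkyne and double in the ring, and the carbon-nitrogen triple bond of the ylide is drawn double.

The one change lies outside the ring, on the methylene attached to C2. In the difluoromethyl member, `[CH:7]#[C:2]CC(F)F`, that methylene carries the difluoromethyl group; in the trifluoromethoxy member, `[CH:7]#[C:2]COC(F)(F)F`, it carries the trifluoromethoxy group through its oxygen. The changed group therefore stands on no reacting atom, with the methylene between it and C2. The products are `Fc1ccc([C:9]2=[N:3][CH2:8][C:2](CC(F)F)=[CH:7]2)cc1` and `Fc1ccc([C:9]2=[N:3][CH2:8][C:2](COC(F)(F)F)=[CH:7]2)cc1`, each a neutral ring with the para-fluorophenyl ring on C9 and the side chain on C2.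

No lower barrier is named where the two lie within 1.0 kcal/mol; electronic energy and the level B3LYP-D3(BJ)/def2-SVP apply to every barrier here; for either member a barrier is the height above the separated molecules; both media use one set of geometries, optimised in the gas phase.

In the gas phase, the difluoromethyl member has a barrier of 5.5 kcal/mol and the trifluoromethoxy member one of 2.6 kcal/mol: the trifluoromethoxy member has the lower barrier, by 2.9 kcal/mol.

The barriers in a conductor-like polarizable continuum model of acetonitrile are 6.8 kcal/mol for the difluoromethyl member and 3.4 kcal/mol for the trifluoromethoxy member; the trifluoromethoxy member's is the lower by 3.4 kcal/mol.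

The change from the gas phase to the conductor-like model of acetonitrile moves the difluoromethyl member's barrier by +1.3 kcal/mol and the trifluoromethoxy member's by +0.8 kcal/mol; the gap between the two, counted as the trifluoromethoxy member's barrier less the difluoromethyl member's, changes from -2.9 kcal/mol to -3.4 kcal/mol, by 0.5 kcal/mol.

Among 242 counted pairs that 245 reactions of the class form, the same change of medium moves a barrier by 1.8 kcal/mol in the median and a pair's gap by 0.4 kcal/mol, sizes without sign; eight of ten gaps move by 0.8 kcal/mol or less; 167 of the pairs have a gap that is called in the gas phase: in the conductor-like model of acetonitrile the order is kept in 154 of these, turned round in none and too close to call in 13; this pair is one of those counted.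

For a further pair of this class, carry the gap over from the gas phase to the conductor-like model of acetonitrile unchanged and allow 0.8 kcal/mol, which covers eight cases of ten; against a gap's 0.4 kcal/mol, a barrier's own median move is 1.8 kcal/mol: twice as much or more; none of these numbers says how accurate the continuum model is.

This pair's gap moves by 0.5 kcal/mol, within the allowance of 0.8 kcal/mol; the trifluoromethoxy member has the lower barrier in the gas phase and in the conductor-like model of acetonitrile alike: the order holds.

How often such an estimate holds was counted on some computed cases of the class; for further cases it may hold less often.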